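The question is which bonds change in `[CH:2]#[N+:4][CH2-:7].CC(=O)[C:5](C)=[CH2:3]>>CC(=O)[C@:5]1(C)[CH:2]=[N:4][CH2:7][CH2:3]1` and how high the barrier of this step stands. Two bonds have to be made: C2-C5 forms and C7-C3 forms. No bond breaks as drawn, and C5-C3 drops to a single bond.

The nitrile ylide `[CH:2]#[N+:4][CH2-:7]` is a chain of three heavy atoms. C2 is its terminal carbon, with one hydrogen, and stands in a triple bond to N4. N4 bears the formal plus charge and is joined by a single bond to C7, a methylene end with the formal minus charge. The enone `[CH2:3]=[C:5](C)C(C)=O` brings the double bond between C3 and C5. C3 is a terminal methylene carbon, and C5 bears a methyl group and an acetyl group. The two ends of the chain are C2 and C7, and the two carbons of the double bond are C5 and C3, so each end of the chain can bond to one of them. As drawn, C2 goes to C5, the carbon with the two substituents, and C7 goes to C3, the methylene end.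

These two links give the product `CC(=O)[C@:5]1(C)[CH:2]=[N:4][CH2:7][CH2:3]1`. It is a five-membered ring, and walking round it one meets C5, C2, N4, C7 and C3 and then C5 again. C2 and N4 are joined there by a double bond, where the reactant has a triple bond, and the formal charges of N4 and C7 are gone. C2 keeps its hydrogen, and C7 and C3 are both methylene groups of the ring. C5 now carries four carbon neighbours: C2, C3, and the carbons of the methyl and acetyl groups. The acetyl group stays outside the ring, with its carbon-oxygen double bond drawn the same on both sides. Both new bonds belong to the same step, with one saddle point between the complex of the partners and the product. At the saddle point of this step, the carbonyl of the acetyl group is s-trans to the reacting C5-C3 double bond.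

Each number in a solvent rests on single points at the gas-phase geometries, in electronic energy at B3LYP-D3(BJ)/def2-SVP, and is set against the gas phase; the barrier is counted from the complex of the two partners; up to 0.5 kcal/mol counts as about the same. The calculation gives a barrier of 6.7 kcal/mol in the gas phase. Acetonitrile lowers the barrier by 1.3 kcal/mol in the conductor-like model and lowers it by 1.1 kcal/mol in SMD. Toluene lowers the barrier by 0.6 kcal/mol in the conductor-like model and lowers it by 0.8 kcal/mol in SMD. In the conductor-like model the barrier comes out 0.7 kcal/mol lower in acetonitrile than in toluene. The charges are IAO charges. The labelled atoms are C2, N4 and C7 of the nitrile ylide and C3 and C5 of the enone, and at them C2-C5 forms, C7-C3 forms and C5-C3 drops to a single bond. Signs aside, the labelled atoms bear 0.11 e less charge at the transition state than at the reactant end of the path. Of every 100 steps computed alike whose labelled atoms bear over 0.10 e less charge, signs aside, at the transition state, acetonitrile in the conductor-like model lowers the barrier in 31, leaves it about the same in 36 and raises it in 33: this step is one of the 31 with the lower barrier; in SMD acetonitrile lowers this step's barrier.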